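`O=[C:8]=[C:2](F)F.CC(C)(C)[C:7]#[CH:6]>>CC(C)(C)[C:7]1=[CH:6][C:2](F)(F)[C:8]1=O`

`O=[C:8]=[C:2](F)F.Cl[C:7]#[CH:6]>>O=[C:8]1[C:2](F)(F)[CH:6]=[C:7]1Cl`

Read from left to right, both reactions drawn here are of one class: each is a [2+2] cycloaddition of a ketene with an alkyne to a cyclobutenone.

One group is all that changes between the two reactions: the group on C7 of the alkyne is a tert-butyl group in the tert-butyl member and a chlorine atom in the chloro member. Both members use the same ketene: C8 is its carbonyl carbon, double-bonded to oxygen and to C2, and C2 carries two fluorine atoms. In each alkyne, C7 and C6 share the triple bond, and C6 carries a hydrogen at the open end. Two bonds form in both reactions: C2-C6 joins the fluorinated ketene carbon to the hydrogen-bearing alkyne carbon, and C8-C7 joins the carbonyl carbon to the substituted alkyne carbon. No bond breaks outright. C2-C8 drops to a single bond, and C7-C6 is drawn triple in the alkyne and double in the product. The changed group sits directly on a reacting atom: C7 takes on the new bond to C8, and C6 is its neighbour. Each product holds a four-membered carbon ring with a ketone. In that ring, C2 carries the two fluorine atoms, C6 keeps its hydrogen, and C7 keeps the tert-butyl group or the chlorine atom.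

Which barrier is the lower is said only for gaps over 1.0 kcal/mol; both members' barriers are counted from the separated molecules; each structure is the one optimised at B3LYP-D3(BJ)/def2-SVP, whatever the level of its energy; every barrier below is an electronic energy in the gas phase.

At M06-2X/def2-TZVP, the tert-butyl member has a barrier of 5.8 kcal/mol and the chloro member one of 12.8 kcal/mol; between the two lies a gap of 7.0 kcal/mol, the tert-butyl member being the lower.

The tert-butyl member comes to a barrier of 6.1 kcal/mol at ωB97M-V/def2-TZVP, the chloro member to one of 12.6 kcal/mol; the tert-butyl member's is the lower by 6.5 kcal/mol.

From M06-2X/def2-TZVP to ωB97M-V/def2-TZVP the tert-butyl member's barrier moves by +0.3 kcal/mol and the chloro member's by -0.2 kcal/mol: the gap (the chloro member's barrier less the tert-butyl member's) goes from +7.0 kcal/mol to +6.5 kcal/mol and so moves by 0.5 kcal/mol.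

Across 68 counted pairs of 57 reactions in this class, the sizes of the moves have these medians: 0.6 kcal/mol for a barrier, 0.5 kcal/mol for a gap; for eight of ten gaps the move is 1.2 kcal/mol or less; 56 of the pairs have a gap that is called at M06-2X/def2-TZVP: at ωB97M-V/def2-TZVP the order is kept in 56 of these, turned round in none and too close to call in none; this pair is one of those counted.

With a further pair of the class in view, the estimate of the gap at ωB97M-V/def2-TZVP is the gap at M06-2X/def2-TZVP, to within 1.2 kcal/mol in eight cases of ten; the barriers themselves move somewhat further: 0.6 kcal/mol in the median against 0.5 kcal/mol, less than twice as far; none of these numbers says how accurate either level is.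

For this pair the gap's move is 0.5 kcal/mol: within the 1.2 kcal/mol of eight in ten; the tert-butyl member has the lower barrier at M06-2X/def2-TZVP and at ωB97M-V/def2-TZVP alike: the order holds.

How often such an estimate holds was counted on some computed cases of the class; for further cases it may hold less often.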